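`C[C:2]1=[C:1](c2ccc(F)cc2)[CH2:9][O:7][S@@:3](=O)[CH2:8]1`

Six members of one reaction differ in the group on C1: how high is the barrier to the loss of sulfur dioxide, and which other quantity changes from member to member along with it?

The reaction, as drawn for the 4-fluorophenyl member, is `C[C:2]1=[C:1](c2ccc(F)cc2)[CH2:9][O:7][S@@:3](=O)[CH2:8]1>>C[C:2]([C:1](c1ccc(F)cc1)=[CH2:9])=[CH2:8].O=[S:3]=[O:7]`. All six reactants carry one ring of six atoms, made up of C1, C2, C8, S3, O7 and C9. The double bond of that ring lies between C1 and C2, a methyl group sits on C2, and S3 bears a second oxygen outside the ring. Two bonds break, C8-S3 and C9-O7, and sulfur dioxide departs with S3 and O7. In the same step C8-C2 rises to a double bond, C1-C9 rises to a double bond, O7-S3 rises to a double bond, and C2-C1 drops to a single bond. At the transition state the reacting atoms form a ring of six atoms.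

What varies is the group on C1. C1 is bonded directly to C9, the carbon that gives up O7. C8, the carbon that gives up S3, is reached from C1 through C2. Read off the drawings, the six members fall into three groups. In three of them a phenyl ring on C1 has one substituent on the ring carbon opposite its link to C1: the fluorine of the 4-fluorophenyl member, the trifluoromethyl group of `C[C:2]1=[C:1](c2ccc(C(F)(F)F)cc2)[CH2:9][O:7][S@@:3](=O)[CH2:8]1` and the methoxy group of `COc1ccc([C:1]2=[C:2](C)[CH2:8][S@:3](=O)[O:7][CH2:9]2)cc1`. In two others the phenyl ring has substituents on a ring carbon next to that link: one methoxy group in `COc1ccccc1[C:1]1=[C:2](C)[CH2:8][S@:3](=O)[O:7][CH2:9]1`, and fluorine on both neighbouring ring carbons in `C[C:2]1=[C:1](c2c(F)c(F)c(F)c(F)c2F)[CH2:9][O:7][S@:3](=O)[CH2:8]1`, whose ring bears fluorine at all five free positions. The sixth, `C[C:2]1=[C:1](O[Si](C)(C)C)[CH2:9][O:7][S@:3](=O)[CH2:8]1`, has no phenyl ring at all: C1 is bonded to an oxygen, and that oxygen bears the silicon.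

Three things are open. How high is each barrier? Do the members of one group stand together? And does another quantity, such as the reaction energy, a length or the progress of a bond, go from member to member with the barrier?

Now the barriers: unless something else is named, an energy here is an electronic energy at ωB97M-V/def2-TZVP on geometries from B3LYP-D3(BJ)/def2-SVP in the gas phase, and a barrier is counted from the reactant at its lowest located minimum. Setting side by side the two phenyl rings with fluorine directly on the ring, the barrier in electronic energy above the reactant at its lowest located minimum at ωB97M-V/def2-TZVP//B3LYP-D3(BJ)/def2-SVP in the gas phase for the 4-fluorophenyl member, 22.8 kcal/mol, is lower than that for the pentafluorophenyl member, 24.9 kcal/mol. Turning to the ring with a neighbouring methoxy group and the ring with the trifluoromethyl group, the barrier in electronic energy above the reactant at its lowest located minimum at ωB97M-V/def2-TZVP//B3LYP-D3(BJ)/def2-SVP in the gas phase for the 2-methoxyphenyl member, 23.7 kcal/mol, and that for the 4-(trifluoromethyl)phenyl member, 23.0 kcal/mol, are about the same. The methoxy group opposite the link to C1 comes with a barrier for the 4-methoxyphenyl member of 23.0 kcal/mol in electronic energy above the reactant at its lowest located minimum at ωB97M-V/def2-TZVP//B3LYP-D3(BJ)/def2-SVP in the gas phase. With oxygen on C1, the calculation arrives at a barrier for the trimethylsiloxy member of 24.0 kcal/mol in electronic energy above the reactant at its lowest located minimum at ωB97M-V/def2-TZVP//B3LYP-D3(BJ)/def2-SVP in the gas phase. All six span a range of 2.1 kcal/mol between the lowest and the highest value of the barrier in electronic energy above the reactant at its lowest located minimum at ωB97M-V/def2-TZVP//B3LYP-D3(BJ)/def2-SVP in the gas phase in the series. Beside it stands a range of 2.6 kcal/mol between the lowest and the highest value of the barrier in electronic energy above the reactant at its lowest located minimum at B3LYP-D3(BJ)/def2-SVP in the gas phase in the series.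

Which quantity goes with these barriers? Take the reaction energy, from the ring to the two separate products. The two methoxy rings show a reaction energy for the 2-methoxyphenyl member of 11.7 kcal/mol in electronic energy between the separate, relaxed molecules of the two sides at ωB97M-V/def2-TZVP//B3LYP-D3(BJ)/def2-SVP in the gas phase and a reaction energy for the 4-methoxyphenyl member of 10.8 kcal/mol in electronic energy between the separate, relaxed molecules of the two sides at ωB97M-V/def2-TZVP//B3LYP-D3(BJ)/def2-SVP in the gas phase. The calculation has a reaction energy for the 4-fluorophenyl member of 10.4 kcal/mol in electronic energy between the separate, relaxed molecules of the two sides at ωB97M-V/def2-TZVP//B3LYP-D3(BJ)/def2-SVP in the gas phase, and next to it a reaction energy for the 4-(trifluoromethyl)phenyl member of 10.2 kcal/mol in electronic energy between the separate, relaxed molecules of the two sides at ωB97M-V/def2-TZVP//B3LYP-D3(BJ)/def2-SVP in the gas phase. The ring with five fluorines comes with a reaction energy for the pentafluorophenyl member of 10.6 kcal/mol in electronic energy between the separate, relaxed molecules of the two sides at ωB97M-V/def2-TZVP//B3LYP-D3(BJ)/def2-SVP in the gas phase. Oxygen on C1 comes with a reaction energy for the trimethylsiloxy member of 10.0 kcal/mol in electronic energy between the separate, relaxed molecules of the two sides at ωB97M-V/def2-TZVP//B3LYP-D3(BJ)/def2-SVP in the gas phase. Across the series the barrier in electronic energy above the reactant at its lowest located minimum at ωB97M-V/def2-TZVP//B3LYP-D3(BJ)/def2-SVP in the gas phase shows no usable straight-line relation with the reaction energy in electronic energy between the separate, relaxed molecules of the two sides at ωB97M-V/def2-TZVP//B3LYP-D3(BJ)/def2-SVP in the gas phase.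

The next quantity is the length of each breaking bond at the saddle point. At the sulfur end of the ring, in rising order of the length of C8-S3 at the transition state: the trimethylsiloxy member, 2.19 Å, and the 2-methoxyphenyl member, 2.21 Å, and the 4-(trifluoromethyl)phenyl member, 2.21 Å, and the 4-fluorophenyl member, 2.21 Å, and the 4-methoxyphenyl member, 2.21 Å, about the same; the pentafluorophenyl member, 2.27 Å. At the oxygen end, in rising order of the length of C9-O7 at the transition state: the pentafluorophenyl member, 1.95 Å; the 4-(trifluoromethyl)phenyl member, 2.00 Å, and the 4-fluorophenyl member, 2.00 Å, and the trimethylsiloxy member, 2.00 Å, and the 4-methoxyphenyl member, 2.01 Å, and the 2-methoxyphenyl member, 2.02 Å, about the same.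

How far has each of these two bonds changed by that point? Bond orders are Wiberg bond orders in the IAO basis, at B3LYP-D3(BJ)/def2-SVP. The transition state is central in all six members. For the ring with five fluorines, C8-S3 stands at 53% of its change in bond order at the transition state of the pentafluorophenyl member, and C9-O7 stands at 57% of its change in bond order. With one fluorine on the ring, C8-S3 stands at 48% of its change in bond order at the transition state of the 4-fluorophenyl member, and C9-O7 stands at 59% of its change in bond order. The trifluoromethyl group brings us to this: C8-S3 stands at 51% of its change in bond order at the transition state of the 4-(trifluoromethyl)phenyl member, and C9-O7 stands at 60% of its change in bond order. For the two methoxy rings, C8-S3 stands at 49% of its change in bond order at the transition state of the 2-methoxyphenyl member, and C9-O7 stands at 62% of its change in bond order. In the other one, C8-S3 stands at 51% of its change in bond order at the transition state of the 4-methoxyphenyl member, and C9-O7 stands at 61% of its change in bond order. With oxygen on C1, C8-S3 stands at 46% of its change in bond order at the transition state of the trimethylsiloxy member, and C9-O7 stands at 59% of its change in bond order.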